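In the reaction `O=[S@:2](c1cccc(Cl)c1)[O:7][CH2:3][CH:8]=[CH2:4]>>O=[S@@:2](c1cccc(Cl)c1)([CH2:4][CH:8]=[CH2:3])=[O:7]`, sulfur S2 carries a doubly bonded oxygen, a meta-chlorophenyl group and the singly bonded O7. O7 bears the allyl group through its methylene carbon C3, which is joined to the CH carbon C8, and C8 is doubly bonded to the terminal methylene carbon C4. The step drawn here, read from left to right, is a [2,3] rearrangement of an allyl sulfinate to an allyl sulfone. C3-O7 breaks, and C4-S2 forms between the sulfur and the terminal carbon of the double bond. C4-C8 drops to a single bond, C8-C3 rises to a double bond, and O7-S2 rises to a double bond. At the saddle point the reacting atoms form a ring of five atoms. In the product `[CH2:3]=[CH:8][CH2:4][S:2](=O)(=[O:7])c1cccc(Cl)c1`, S2 bears two doubly bonded oxygens and is bonded to carbon C4, which is now the methylene carbon of the allyl group, while C3 is its new terminal methylene carbon. The geometries come from B3LYP-D3(BJ)/def2-SVP; the barriers, electronic energies in the gas phase, count from the reactant at its lowest located minimum. This step's barrier reads 36.4 kcal/mol at B3LYP-D3(BJ)/def2-SVP and 29.8 kcal/mol at B3LYP-D3(BJ)/def2-TZVP, a move by -6.6 kcal/mol. Of its class 38 steps are computed alike: for them that move has a median of -7.2 kcal/mol, and eight of ten lie between -7.8 kcal/mol and -6.3 kcal/mol: this step lies inside that span. For a next step computed alike expect the barrier at B3LYP-D3(BJ)/def2-TZVP within 0.9 kcal/mol of its barrier at B3LYP-D3(BJ)/def2-SVP plus the class's median: in the class itself that held for eight of ten or more of the steps. This step's own barriers, 36.4 kcal/mol at B3LYP-D3(BJ)/def2-SVP and 29.8 kcal/mol at B3LYP-D3(BJ)/def2-TZVP, differ by 6.6 kcal/mol; the class's median added gives a sum of 29.2 kcal/mol, 0.6 kcal/mol away: within the allowance. This step is not among the 38 steps counted.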